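`C[C:3](=[O:5])[C:1](C)(C)[CH:6]=O`

A: Two bonds carry this rearrangement. C6-O5 forms and C1-C6 breaks. The starting compound is `C[C:3](=[O:5])[C:1](C)(C)[CH:6]=O`, and the formyl carbon C6 leaves the quaternary carbon C1 and ends up on the ketone oxygen O5, giving `C[C:3]([O:5][CH:6]=O)=[C:1](C)C`.

B: And the two bonds in between?

A: C1-C3 rises to a double bond, and C3-O5 drops to a single bond. The whole reaction is `C[C:3](=[O:5])[C:1](C)(C)[CH:6]=O>>C[C:3]([O:5][CH:6]=O)=[C:1](C)C`.

B: So C6, C1, C3 and O5 are the atoms involved. What shape do they make at the saddle point?

A: The reacting atoms form a ring of four atoms there: C6 is held between C1 and O5, and C3 joins those two.

B: Then my questions are these. Where on the path does the transition state lie? How high is it? Is there any stop on the way? And how does the old bond to C6 stand against the new one at the top?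

A: Conventions come next, then the path. For energies, unless something else is named, an energy here is an electronic energy at B3LYP-D3(BJ)/def2-SVP in the gas phase, and a barrier is counted from the minimum at the reactant end of the path. For the bonding, the bond orders are of Wiberg's kind, in the IAO basis and the charges are IAO charges.

B: Fine. Start with the course of the path itself.

A: The path runs in one stage.

B: And the position of the top?

A: The transition state lies at 48% of the stretch of the path in which the bonds change; judged by how far the bond changes have come, the transition state is central.

B: Take me there. I want both distances from C6, to the carbon it is leaving and to the oxygen it is reaching, each with its bond order.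

A: 48% into the stretch of the path in which the bonds change, the electronic energy at B3LYP-D3(BJ)/def2-SVP in the gas phase stands at 51.8 kcal/mol above the minimum at the reactant end of the path; C6-O5 is 1.85 Å long (bond order 0.40), C1-C6 is 2.14 Å long (0.31).

B: That point is the summit, then. What does it say about the two bonds relative to one another?

A: As the calculation has it, at the transition state, C6-O5 is less advanced than C1-C6.

B: Is there a marker for each bond along the path?

A: Yes, one each. C1-C6 is half changed at 38% of the stretch of the path in which the bonds change. C6-O5 is half changed at 56% of that stretch.

B: Now the height as a barrier. Is a second level available on the same geometry?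

A: There is. The path's own summit amounts to a barrier of 51.8 kcal/mol in electronic energy above the minimum at the reactant end of the path at B3LYP-D3(BJ)/def2-SVP in the gas phase. The single-point calculation returns a barrier of 53.1 kcal/mol in electronic energy above the minimum at the reactant end of the path at ωB97M-V/def2-TZVP//B3LYP-D3(BJ)/def2-SVP in the gas phase.

B: Then go on to the product end. What I want to see there is whether C6 has settled on O5, how distant C1 has become, and where the energy stands at the close of the bond changes.

A: 98% into the stretch of the path in which the bonds change, the electronic energy at B3LYP-D3(BJ)/def2-SVP in the gas phase stands at 22.8 kcal/mol above the minimum at the reactant end of the path; C6-O5 is 1.38 Å long (bond order 0.98), C1-C6 is 2.69 Å long (0.02).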